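Student: The same ether can rearrange through a boat or a chair; what sets the two paths apart, and how high is each barrier?

Start with what the drawing shows. The reactant is `C/[CH:3]=[CH:4]/[CH2:2][O:9]/[CH:8]=[CH:5]/C#N`. An oxygen, O9, links two unsaturated pieces. On one side it is bonded to the methylene carbon C2, which is joined to C4, and C4 is doubly bonded to C3. C3 carries a methyl group. On the other side O9 is bonded to C8, C8 is doubly bonded to C5, and C5 carries a cyano group. Both double bonds are drawn trans.

Now the fork. The two paths change the same bonds. C5-C3 forms, and O9-C2 breaks. C8-O9 rises to a double bond, which gives the aldehyde, and C2-C4 rises to a double bond, which gives the terminal vinyl group. C5-C8 drops to a single bond, and C4-C3 drops to a single bond. In both paths the reacting atoms form a ring of six atoms at the transition state. What differs is the shape of that ring, and the paths go by its name. The boat path leads to `[CH2:2]=[CH:4][C@H:3](C)[C@H:5](C#N)[CH:8]=[O:9]`, the chair path to `[CH2:2]=[CH:4][C@H:3](C)[C@@H:5](C#N)[CH:8]=[O:9]`. These products differ only in the relative configuration of the two new stereocentres, C3 and C5.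

Before any number, consider what a forecaster who saw only the structures made of this. The forecaster reasoned that a chair would keep the two partial bonds staggered and would place the middle atoms of the ring away from each other. It reasoned that a boat would push those middle atoms toward one another and would eclipse the partial bonds, and that this should cost energy. The forecaster judged that the methyl group and the slim cyano group would not reverse this intrinsic preference. The forecaster thought that the cyano group might soften the eclipsing penalty a little. The forecaster expected that the chair path would have the lower barrier, with a gap close to that of the unsubstituted parent.

A word on convention: energies are given in electronic energy at ωB97M-V/def2-TZVP//B3LYP-D3(BJ)/def2-SVP in the gas phase, unless something else is named, and a barrier is counted from the reactant at its lowest located minimum. On which shape comes out below the other, the blind forecast that the chair path would have the lower barrier holds: the barrier in electronic energy above the reactant at its lowest located minimum at ωB97M-V/def2-TZVP//B3LYP-D3(BJ)/def2-SVP in the gas phase on the boat path, 34.7 kcal/mol, is higher than that on the chair path, 31.2 kcal/mol. As for the size of the difference, the blind forecast of 4.0 kcal/mol for the gap by which the chair path would lie below the other, both barriers taken in electronic energy above the reactant at its lowest located minimum at ωB97M-V/def2-TZVP//B3LYP-D3(BJ)/def2-SVP in the gas phase, came out 0.5 kcal/mol too large, which counts as a hit.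

The verdict of the calculation is that the chair path is favoured over the boat path, of the paths computed, and the barrier in electronic energy above the reactant at its lowest located minimum at ωB97M-V/def2-TZVP//B3LYP-D3(BJ)/def2-SVP in the gas phase of the chair path lies 3.5 kcal/mol below that of the boat path. On the product side, the reaction energy in electronic energy between the separate, relaxed molecules of the two sides at ωB97M-V/def2-TZVP//B3LYP-D3(BJ)/def2-SVP in the gas phase on the boat path, -10.4 kcal/mol, and that on the chair path, -10.6 kcal/mol, are about the same.

Next, look inside the two transition states. The optimised boat structure has 2.52 Å for C5-C3 and 2.14 Å for O9-C2 at the boat transition state. Its chair counterpart has 2.45 Å for C5-C3 and 2.05 Å for O9-C2 at the chair transition state. For how far each bond has come you need one definition: bond orders are Wiberg bond orders in the IAO basis, at B3LYP-D3(BJ)/def2-SVP. In the boat, O9-C2 has covered 71% of the way to its product bond order at the boat transition state, while C5-C3 has covered 26% of the way to its product bond order. In the chair, O9-C2 has covered 65% of the way to its product bond order at the chair transition state, while C5-C3 has covered 27% of the way to its product bond order. On the sequence within each ring, at the boat transition state, O9-C2 is further along than C5-C3, and at the chair transition state, O9-C2 is further along than C5-C3. As to position along the path, the transition state is central in both paths.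

Set side by side, for the new carbon-carbon bond, the share of its change in bond order that C5-C3 has made at the boat transition state, 26%, and that at the chair transition state, 27%, are about the same. For the carbon-oxygen bond, the share of its change in bond order that O9-C2 has made at the chair transition state, 65%, is smaller than that at the boat transition state, 71%.

And the length of the breaking bond at the transition state?

In this pair the lower barrier in electronic energy above the reactant at its lowest located minimum at ωB97M-V/def2-TZVP//B3LYP-D3(BJ)/def2-SVP in the gas phase goes with the shorter O9-C2 distance at the transition state.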